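Notes to self: read the drawing before anything else. The step as drawn is `O=[C:5]1[CH:7]=[C:6](Cl)[C@@H:3]1c1cccnc1>>O=[C:5]=[CH:7]/[C:6](Cl)=[CH:3]\c1cccnc1`. The left side holds a four-membered ring of C5, C7, C6 and C3, all carbon. C5 carries the carbonyl oxygen. Its ring neighbour C3 carries a hydrogen and a pyridine ring. C6, the other ring neighbour of C3, carries the chlorine, and C7, between C6 and C5, carries a hydrogen. The chlorine and the pyridine ring therefore stand on adjacent ring atoms.

The right side is an open chain running oxygen, C5, C7, C6, C3. C5-C3 breaks, and no new bond forms. C5-C7 rises to a double bond, C6-C3 rises to a double bond, and C7-C6 drops to a single bond. The chlorine stays on C6 and the pyridine ring stays on C3.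

As drawn, from left to right, this step is an electrocyclic ring opening of a cyclobutenone to a vinylketene.

Open questions for this step: how high is the saddle point between the two sides, what does the reaction energy come to, and how far do those numbers differ from level to level? The saddle point and the minima on both sides were optimised at B3LYP-D3(BJ)/def2-SVP, and every other level here is a single point on those geometries. Unless something else is named, an energy here is an electronic energy at B3LYP-D3(BJ)/def2-SVP in the gas phase, and a barrier is counted from the reactant at its lowest located minimum.

Getting from the ring to the open chain takes a barrier of 22.8 kcal/mol in electronic energy above the reactant at its lowest located minimum at B3LYP-D3(BJ)/def2-SVP in the gas phase. The two sides are related by a reaction energy in electronic energy between the separate, relaxed molecules of the two sides at B3LYP-D3(BJ)/def2-SVP in the gas phase that comes to -5.9 kcal/mol.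

Keeping the basis set and changing the functional, the calculation has a barrier of 25.8 kcal/mol in electronic energy above the reactant at its lowest located minimum at PBE0-D3(BJ)/def2-SVP//B3LYP-D3(BJ)/def2-SVP in the gas phase. In electronic energy in the gas phase, the change from B3LYP-D3(BJ)/def2-SVP to PBE0-D3(BJ)/def2-SVP//B3LYP-D3(BJ)/def2-SVP raises the barrier, counted from the reactant at its lowest located minimum, by 3.0 kcal/mol. The two sides are now related by a reaction energy in electronic energy between the separate, relaxed molecules of the two sides at PBE0-D3(BJ)/def2-SVP//B3LYP-D3(BJ)/def2-SVP in the gas phase that comes to -1.1 kcal/mol.

With both functional and basis set changed, crossing the saddle point takes a barrier of 27.2 kcal/mol in electronic energy above the reactant at its lowest located minimum at ωB97M-V/def2-TZVP//B3LYP-D3(BJ)/def2-SVP in the gas phase. In electronic energy in the gas phase, the change from B3LYP-D3(BJ)/def2-SVP to ωB97M-V/def2-TZVP//B3LYP-D3(BJ)/def2-SVP raises the barrier, counted from the reactant at its lowest located minimum, by 4.4 kcal/mol. For the two sides, this last single point yields a reaction energy in electronic energy between the separate, relaxed molecules of the two sides at ωB97M-V/def2-TZVP//B3LYP-D3(BJ)/def2-SVP in the gas phase that comes to -2.4 kcal/mol.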